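What sits on the reacting atoms? In `COc1cccc(-[c:8]2[n:2][n:3](C)[c:4](=O)[o:6]2)c1>>COc1cccc([C:8]#[N+:2][N-:3]C)c1.O=[C:4]=[O:6]` an aryl ring with a methoxy group hangs on C8, a methyl group sits on N3, and C4 carries a carbonyl oxygen beside the ring oxygen O6. As drawn, from left to right, this step is a loss of carbon dioxide from a 1,3,4-oxadiazol-2(3H)-one to a nitrile imine. Two bonds must break, C8-O6 and N3-C4, and C4 leaves with O6 in carbon dioxide.

What should that cost? The ring should count as a reasonably stabilized heterocycle, while the product dipole should count as reactive and high in energy. The forecaster reasoned that carbon dioxide would pay for much of that cost. The forecaster expected the aryl group and the methyl group to lower the product energy a little. The forecaster concluded that the step should be clearly uphill. The forecaster reasoned that the barrier would lie well above the reaction energy, since two bonds would break at once. It expected the aryl group to trim the barrier slightly.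

How high is the saddle point, and how is that height to be measured? Energies are given in electronic energy at ωB97M-V/def2-TZVP//B3LYP-D3(BJ)/def2-SVP in the gas phase, unless something else is named, and a barrier is counted from the reactant at its lowest located minimum. The step demands a barrier in electronic energy above the reactant at its lowest located minimum at ωB97M-V/def2-TZVP//B3LYP-D3(BJ)/def2-SVP in the gas phase that comes to 59.6 kcal/mol. The blind forecast of 41.0 kcal/mol for the barrier in electronic energy above the reactant at its lowest located minimum at ωB97M-V/def2-TZVP//B3LYP-D3(BJ)/def2-SVP in the gas phase came out 18.6 kcal/mol too low.

What happens once the vibrations enter? The next kind of energy shows a barrier in electronic energy with zero-point energy above the reactant at its lowest located minimum at ωB97M-V/def2-TZVP//B3LYP-D3(BJ)/def2-SVP in the gas phase that comes to 56.5 kcal/mol. Enthalpy comes next, with a barrier in enthalpy above the reactant at its lowest located minimum at ωB97M-V/def2-TZVP//B3LYP-D3(BJ)/def2-SVP in the gas phase that comes to 57.2 kcal/mol. The harmonic treatment then brings a barrier in free energy (harmonic, 1 atm) above the reactant at its lowest located minimum at ωB97M-V/def2-TZVP//B3LYP-D3(BJ)/def2-SVP in the gas phase that comes to 54.9 kcal/mol. Does the standard state matter? The calculation gives a barrier in free energy (harmonic, 1 M) above the reactant at its lowest located minimum at ωB97M-V/def2-TZVP//B3LYP-D3(BJ)/def2-SVP in the gas phase that comes to 54.9 kcal/mol.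

Can the soft vibrations be trusted as harmonic? The treatment of low modes after Grimme places each vibration's entropy between that of a harmonic oscillator and that of a free rotor, with the softer vibrations lying nearer the rotor, and it leaves zero-point energy and enthalpy harmonic. That treatment yields a barrier in free energy (low modes after Grimme, 1 atm) above the reactant at its lowest located minimum at ωB97M-V/def2-TZVP//B3LYP-D3(BJ)/def2-SVP in the gas phase that comes to 55.6 kcal/mol. The other standard state yields a barrier in free energy (low modes after Grimme, 1 M) above the reactant at its lowest located minimum at ωB97M-V/def2-TZVP//B3LYP-D3(BJ)/def2-SVP in the gas phase that comes to 55.6 kcal/mol.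

Does the starting point of the count matter here? A second starting point yields a barrier in electronic energy above the minimum at the reactant end of the path at ωB97M-V/def2-TZVP//B3LYP-D3(BJ)/def2-SVP in the gas phase that comes to 59.5 kcal/mol.

Where does the step lead? The path ends with a 48.6 kcal/mol reaction energy in electronic energy between the minima at the two ends of the path at ωB97M-V/def2-TZVP//B3LYP-D3(BJ)/def2-SVP in the gas phase. The step also carries a 53.7 kcal/mol reaction energy in electronic energy between the separate, relaxed molecules of the two sides at ωB97M-V/def2-TZVP//B3LYP-D3(BJ)/def2-SVP in the gas phase. The path also has a 42.5 kcal/mol reaction energy in electronic energy between the minima at the two ends of the path at B3LYP-D3(BJ)/def2-SVP in the gas phase. The blind forecast of 22.0 kcal/mol for the reaction energy in electronic energy between the separate, relaxed molecules of the two sides at ωB97M-V/def2-TZVP//B3LYP-D3(BJ)/def2-SVP in the gas phase came out 31.7 kcal/mol too low.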